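Which groups sit on or next to the reacting atoms can be read from the drawing: `Br[c:1]1[cH:7][cH:8]o[cH:2]1.c1coc([C:6](c2ccco2)=[S:5])c1>>Br[C:1]1=[CH:7][C@H:8]2O[C@@H:2]1[C:6](c1ccco1)(c1ccco1)[S:5]2`

The step drawn here, read from left to right, is a hetero-Diels-Alder reaction of a diene with a thiocarbonyl compound.

What does the diene carry? It is a furan ring, `Br[c:1]1[cH:7][cH:8]o[cH:2]1`, whose four carbons run C2, C1, C7, C8. The two ends of that chain, C2 and C8, are each bonded to the ring oxygen and each carry one hydrogen. C1, next to C2, carries the bromine atom. C7, next to C8, carries a hydrogen.

What does the partner carry? In `[S:5]=[C:6](c1ccco1)c1ccco1`, C6 is double-bonded to S5, and S5 has no other substituent. C6 carries two furan rings, each joined through the ring carbon next to its oxygen.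

Which bonds change? Two bonds form: C2-C6 and C8-S5. The carbon of the partner thus joins the diene end beside the bromine-bearing carbon, and the sulfur joins the end beside C7. In the diene, C2-C1 drops to a single bond, C7-C8 drops to a single bond, and C1-C7 rises to a double bond. C6-S5 drops to a single bond.

What is new in the product? `Br[C:1]1=[CH:7][C@H:8]2O[C@@H:2]1[C:6](c1ccco1)(c1ccco1)[S:5]2` contains a six-membered ring of C2, C1, C7, C8, S5 and C6, with the oxygen linking C2 and C8 across it. C2 now bears C6, and C8 now bears S5, while C6 bears S5, C2 and both furan rings.

In the steps of this class two molecules meet at the saddle point; either barrier is a height above the separated molecules; energies, harmonic frequencies and geometries are from B3LYP-D3(BJ)/def2-SVP, gas phase. No vibration is ever at rest; what all of them keep at absolute zero is the zero-point energy, and its change enters the barrier. A barrier of 12.4 kcal/mol with zero-point energy stands beside this step's electronic barrier of 12.0 kcal/mol: the correction is +0.4 kcal/mol. Four in five corrections among 148 counted steps of this class fall between +0.9 kcal/mol and +1.8 kcal/mol; the median is +1.4 kcal/mol; the step told here lies under that range. For a further step of the class: its electronic barrier plus 1.4 kcal/mol, margin 0.5 kcal/mol: enough in at least four of five counted steps. For this step the sum is 13.4 kcal/mol, the computed barrier 12.4 kcal/mol: a gap of 1.0 kcal/mol, outside the margin.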